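`COC[C:6]#[N+:3][CH-:2]/[CH:9]=[N:7]/C`

A methoxymethyl group sits on C6 and a methyl group on N7 in `COC[C:6]#[N+:3][CH-:2]/[CH:9]=[N:7]/C>>COC[c:6]1[n:7](C)[cH:9][cH:2][n:3]1`.

As drawn, from left to right, this step is a ring closure of a C-imidoyl nitrile ylide to an imidazole.

What is the molecule on the left? It is an open chain with formal charges on neighbouring atoms. N3 bears the positive charge, with a triple bond to C6 and a single bond to C2. C2 bears one hydrogen and the negative charge. Its other neighbour is C9, which bears one hydrogen and a double bond to N7.

What is the molecule on the right? It is a neutral imidazole, a five-membered ring. The ring runs C6, N7, C9, C2, N3.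

Which bonds differ between the two sides? C6-N7 is the new bond, and it closes the ring. No bond is gone. C9-N7 drops to a single bond, C2-C9 rises to a double bond, and C6-N3, triple on the left, is drawn double on the right.

A reaction energy is the difference between the reactant and the product, each at its lowest located minimum; one set of geometries, optimised at B3LYP-D3(BJ)/def2-SVP, serves both levels; electronic energies in the gas phase are used throughout.

At B3LYP-D3(BJ)/def2-SVP this step's reaction energy is -58.5 kcal/mol; at ωB97M-V/def2-TZVP it is -65.8 kcal/mol; the shift is -7.3 kcal/mol.

For this class (77 counted steps), the median shift is -7.2 kcal/mol and eight of ten fall between -8.3 kcal/mol and -6.1 kcal/mol; among those counted, this step lies inside that span.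

For a further step of this class, its reaction energy at B3LYP-D3(BJ)/def2-SVP less 7.2 kcal/mol stands for the one at ωB97M-V/def2-TZVP, give or take 1.1 kcal/mol (how far that span reaches from its median); it is the shift's spread that the margin measures: how near either level comes to the true value is another matter.

Worked on this step, -58.5 kcal/mol less 7.2 kcal/mol makes -65.7 kcal/mol; the value computed at ωB97M-V/def2-TZVP is -65.8 kcal/mol, a gap of 0.1 kcal/mol, inside the margin; if the 7.2 kcal/mol is left out, the gap comes to 7.3 kcal/mol.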